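`C[CH:1](C)[CH2:4][Se@:2](C)=[O:6]`

From the drawing: Se2 carries a methyl group, the oxygen O6 and the methylene carbon C4, and C4 is bonded to C1, which carries two methyl groups and the hydrogen H1: `C[CH:1](C)[CH2:4][Se@:2](C)=[O:6]>>C[C:1](C)=[CH2:4].C[Se:2][OH:6]`. As drawn, from left to right, this step is a selenoxide syn elimination. The reactant `C[CH:1](C)[CH2:4][Se@:2](C)=[O:6]` has its selenium drawn as a stereocentre. H1 passes from C1 to O6: the H1-O6 bond forms and the C1-H1 bond breaks. The C4-Se2 bond breaks as well, and the molecule splits into two fragments. C1-C4 rises to a double bond, and Se2-O6 drops to a single bond. One product is the alkene `[CH2:4]=[C:1](C)C`, with C4 as its methylene end. The other product, `C[Se:2][OH:6]`, has selenium bonded to a methyl group and to O6, and O6 now bears the former H1. A barrier is counted from the reactant at its lowest located minimum; the geometries are those optimised in the gas phase, and a solvent model enters by single-point energies on them; the barriers told here are electronic energies, all at B3LYP-D3(BJ)/def2-SVP. This step's barrier stands at 19.2 kcal/mol in the gas phase and at 20.7 kcal/mol in a conductor-like polarizable continuum model of toluene, a shift of +1.5 kcal/mol with the change of medium. Looking at all 134 counted steps of this class, a median shift of +1.1 kcal/mol is found, and a span of +0.4 kcal/mol to +1.5 kcal/mol for eight of ten; this step is one of the counted; it lies at the upper edge of that span. Turning to a further step of this class, add 1.1 kcal/mol to its barrier in the gas phase to estimate the one in the conductor-like model of toluene; the margin on that is 0.7 kcal/mol, the span's greatest distance from the median; that margin is on the change of medium alone; the margin of this class is larger than half of its median shift (0.7 kcal/mol against 1.1 kcal/mol): in eight of ten counted steps the barrier shifts the same way, by +0.4 kcal/mol at one end and +1.5 kcal/mol at the other. Worked through for this step, 19.2 kcal/mol plus 1.1 kcal/mol equals 20.3 kcal/mol; computed in the conductor-like model of toluene, the barrier is 20.7 kcal/mol, and that leaves 0.4 kcal/mol, inside the margin; had nothing been added, 1.5 kcal/mol would lie between the two.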